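The exam question: follow the step `c1ccc([N+:9](=[CH2:4])[O-:6])cc1.FC(F)(F)C(F)(F)[CH:2]=[CH2:7]>>FC(F)(F)C(F)(F)[C@H:2]1[CH2:4][N:9](c2ccccc2)[O:6][CH2:7]1` from the reactant end to the product end, bond by bond.

Two bonds have to be made, C4-C2 and O6-C7. C4-C2 forms between the methylene carbon on N9 and the alkene carbon that carries the pentafluoroethyl group. O6-C7 forms between the oxygen on N9 and the terminal methylene carbon of the alkene. In the drawing, C4-N9 drops to a single bond and C2-C7 drops to a single bond. On the left of the drawing N9 carries a formal positive charge and O6 a formal negative one; on the right both atoms are neutral. N9 stays bonded to the phenyl ring and to O6. C4 and C7 are both methylene carbons in the drawing, and C2 bears one hydrogen. The drawn product holds a ring of five atoms, running C2, C4, N9, O6, C7 and back to C2, and the pentafluoroethyl group stays on C2, which is a stereocentre there.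

As drawn, from left to right, this step is a 1,3-dipolar cycloaddition of a nitrone to an alkene.

The transition state of this step is exo, its reacting atoms forming a ring of five.

For the numbers on this path, the level is B3LYP-D3(BJ)/def2-SVP in the gas phase, the energies are given in electronic energy and a barrier is counted from the complex of the two partners, unless something else is named. The bond orders are of Wiberg's kind, in the IAO basis.

The two bonds to watch are C4-C2 and O6-C7. Once 2% of the stretch of the path in which the bonds change lies behind, the electronic energy at B3LYP-D3(BJ)/def2-SVP in the gas phase has come to 2.2 kcal/mol above the complex of the two partners; C4-C2 measures 2.74 Å (bond order 0.07), O6-C7 measures 2.51 Å (0.09).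

Where does the transition state lie? The transition state lies at 48% of the stretch of the path in which the bonds change.

How high is it? The calculation finds a barrier that comes to 7.1 kcal/mol in electronic energy above the complex of the two partners at B3LYP-D3(BJ)/def2-SVP in the gas phase. Beside it stands a barrier that comes to 10.7 kcal/mol in electronic energy above the complex of the two partners at ωB97M-V/def2-TZVP//B3LYP-D3(BJ)/def2-SVP in the gas phase.

The path has a single stage.

Do C4-C2 and O6-C7 change one after the other or at once? Along the path C4-C2 and O6-C7 change together.

At what point of the stretch does each new bond reach the midpoint of its change? C4-C2 reaches half of its change at 59% of the stretch of the path in which the bonds change, and O6-C7 reaches half of its change at 59% of that stretch.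

Which of the two new bonds has come further at the transition state? O6-C7 and C4-C2 are about equally far along at the transition state.

How far have the bond changes come there? Judged by how far the bond changes have come at the transition state, 34% on average (under 40% early, over 60% late), the transition state is early; the per cent of the stretch says where it lies on the way, which is another measure.

Take C4-C2 and O6-C7 again. Once 49% of the stretch of the path in which the bonds change lies behind, the electronic energy at B3LYP-D3(BJ)/def2-SVP in the gas phase has come to 7.1 kcal/mol above the complex of the two partners; C4-C2 measures 2.23 Å (bond order 0.36), O6-C7 measures 2.08 Å (0.37).

The path goes on beyond the point at 49% of that stretch: the energy there is still 37.9 kcal/mol above the minimum at the product end of the path. The step carries a -30.8 kcal/mol reaction energy in electronic energy between the minima at the two ends of the path at B3LYP-D3(BJ)/def2-SVP in the gas phase.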